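I start where the forecaster started. The forecaster thought of a hydrogen moving inside a small ring. Let me lay the structures out before I retell anything else.

The reactant is `CC1=COC(O)N1`, with labels `C[C:3]1=[CH:5]O[CH:6](O)[NH:8]1`. It is a five-membered ring. C6 carries a hydroxyl group and H6, and it is bonded to N8 and to the ring oxygen. That same oxygen is bonded to C5. C5 is doubly bonded to C3, and C3 carries the methyl group and is bonded to N8. The product is `C[C:3]1=[NH+:8][C-:6](O)O[CH2:5]1`. There the former H6 sits on C5. N8 is drawn with a positive formal charge and C6 with a negative one. I commit to the bookkeeping. C6-H6 breaks. C5-H6 forms. The atoms that take part are C6, the ring oxygen, C5 and H6, so the hydrogen bridges two carbons that have one atom between them.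

Now the forecast. The forecaster reasoned that H6 would have to bridge two carbons kept apart by the ring oxygen. It reasoned that the overlap at the moving hydrogen would be poor, and that such a shift should cost a great deal on that ground alone. The forecaster argued that the step should also run against the energy, since an ordinary neutral ring would be traded for a structure with separated charges. The forecaster thought the methyl group and the hydroxyl group would soften that cost, but that they would leave it in place. From these two thoughts the forecaster concluded that the barrier should be very high. The forecaster inferred that the transition state should look like the product, because the step was expected to be so costly. It would then be late. H6 was expected to stand closer to C5 than to C6, and the C6-H6 distance was expected to be stretched.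

Next I go through the calculation, geometry to begin with. What does the path look like? Here the path runs in one stage. At the saddle point the reacting atoms make a ring of four atoms. I take the new bond. The optimised saddle point has C5-H6 at 1.42 Å at the transition state. For reference, the far minimum has C5-H6 at 1.13 Å at the product end of the path. On that distance, the blind forecast of 1.35 Å for C5-H6 at the transition state was 0.07 Å too short, which counts as a hit.

Now the bond that is given up. It begins with C6-H6 at 1.11 Å at the reactant end of the path. The saddle point shows C6-H6 at 1.63 Å at the transition state. The forecast of 1.50 Å for C6-H6 was 0.13 Å too short, which counts as a hit.

How far has each bond come? I need a definition here: the bond orders are of Wiberg's kind, in the IAO basis and the charges are IAO charges, at B3LYP-D3(BJ)/def2-SVP. At the saddle point I find a C5-H6 bond order of 0.50 at the transition state and a C6-H6 bond order of 0.37. In terms of progress, C5-H6 stands at 55% of its change in bond order. Likewise C6-H6 stands at 61% of its change in bond order. Averaged, the two forming and breaking bonds have made 58% of their change in bond order on average. The same analysis yields a synchronicity of 0.95 at the transition state. As to where the saddle point lies along the path, the blind forecast that the transition state would be late does not hold: this is a central transition state.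

The ring skeleton is worth a look too. The calculation finds a C3-C5 bond order of 1.31 at the transition state and a C6-N8 bond order of 1.06.

Only the energy is left. A convention comes in at this point: what follows is electronic energy at ωB97M-V/def2-TZVP on geometries from B3LYP-D3(BJ)/def2-SVP in the gas phase wherever nothing else is named, with each barrier counted from the minimum at the reactant end of the path. The two ends of the path are separated by a reaction energy in electronic energy between the minima at the two ends of the path at ωB97M-V/def2-TZVP//B3LYP-D3(BJ)/def2-SVP in the gas phase that comes to 50.9 kcal/mol. How high is the saddle point? One functional returns a 68.3 kcal/mol barrier in electronic energy above the minimum at the reactant end of the path at B3LYP-D3(BJ)/def2-SVP in the gas phase. A second returns a 71.2 kcal/mol barrier in electronic energy above the minimum at the reactant end of the path at M06-2X/def2-TZVP//B3LYP-D3(BJ)/def2-SVP in the gas phase. The third is the one I keep, with a 70.0 kcal/mol barrier in electronic energy above the minimum at the reactant end of the path at ωB97M-V/def2-TZVP//B3LYP-D3(BJ)/def2-SVP in the gas phase. For this height, the blind forecast of 68.0 kcal/mol for the barrier in electronic energy above the minimum at the reactant end of the path at ωB97M-V/def2-TZVP//B3LYP-D3(BJ)/def2-SVP in the gas phase was 2.0 kcal/mol too low, which counts as a hit.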